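Given `C[CH:5]=[O:3].C[CH:4]1C[C:7]1(O)[OH:1]>>C[CH:5]([OH:3])[CH:4](C)C[C:7](O)=[O:1]`, how high is the barrier of this step in each of two kinds of calculation, and what do I allow for on a next step of its kind?

C5-C4 and O3-H1 have to be made; C4-C7 and O1-H1 have to be broken. In this step a carbon-carbon bond forms, a hydrogen-oxygen bond forms, a carbon-carbon bond breaks, a hydrogen-oxygen bond breaks, a carbon-oxygen single bond becomes a double bond and a carbon-oxygen double bond becomes a single bond; the steps of its class, steps that start from two molecules, taken from a public data set and computed anew, all share this pattern of bonds between the same elements. In the steps of one class the same bonds change and the same ones share an atom; the members have at most 10 non-hydrogen atoms.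

Now look at the two molecules. One is acetaldehyde: C5 bears a methyl group and a hydrogen and has a double bond to O3. The other is a cyclopropane whose three-membered carbon ring holds C4, C7 and a methylene carbon. C4 bears a methyl group and a hydrogen, and C7 bears two hydroxyl groups, one of which is O1-H1. At the saddle point the reacting atoms form a ring of six atoms: C4, C5, O3, H1, O1 and C7, in that order round it. C5-O3 drops to a single bond and C7-O1 rises to a double bond. The product is an open-chain carboxylic acid. C7 is its acid carbon, with O1 as the carbonyl oxygen, and it reaches C4 through the methylene carbon. C5 now bears the new hydroxyl group O3-H1 and is bonded to C4.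

Electronic energies in the gas phase, barriers from the separated molecules; both levels on geometries from B3LYP-D3(BJ)/def2-SVP. Between B3LYP-D3(BJ)/def2-SVP and ωB97M-V/def2-TZVP this step's barrier moves by +8.6 kcal/mol: from 15.9 kcal/mol to 24.5 kcal/mol. For that change the class's median is +9.9 kcal/mol over 119 steps computed alike; eight of ten lie between +7.4 kcal/mol and +12.7 kcal/mol; this step lies inside that span. The barrier at ωB97M-V/def2-TZVP of a next step computed alike is estimated by its barrier at B3LYP-D3(BJ)/def2-SVP with the class's median added, give or take 2.8 kcal/mol: of the steps counted, eight of ten or more bear that out. This step itself: 15.9 kcal/mol at B3LYP-D3(BJ)/def2-SVP against 24.5 kcal/mol at ωB97M-V/def2-TZVP, 8.6 kcal/mol apart; with the median added 25.8 kcal/mol, 1.3 kcal/mol apart: within the allowance. The 119 steps counted include this step.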